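The problem as it is set. Take the reaction `O1[O:3][CH2:4][N:2]=[CH:7]1>>O1[O:3][CH:7]1[N:2]=[CH2:4]`. How high is the barrier, and where does the transition state stand between the two sides? The convention for the answer: energies are given in electronic energy at B3LYP-D3/TZVP in the gas phase, unless something else is named, and a barrier is counted from the reactant as the data set optimised it on its own. The RGD1 data set reports no path followed from this saddle point at a DFT level; it assigned the saddle point to this reaction with a trained classifier; the energies, at B3LYP-D3/TZVP, are the set's own, and the bond orders and charges are ours, at B3LYP-D3(BJ)/def2-SVP on the set's geometries.

I read the structures. The reactant `[CH:7]1=[N:2][CH2:4][O:3]O1` is a ring of five atoms. It holds a peroxide link, a methylene carbon C4, the nitrogen N2 and the imine carbon C7. The product `[CH2:4]=[N:2][CH:7]1O[O:3]1` is a ring of three atoms, two oxygens and C7, with N2 outside the ring and doubly bonded to the methylene carbon C4.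

Which bonds change? C4-O3 breaks. C7-O3 forms. C7-N2 drops to a single bond. C4-N2 rises to a double bond. I commit: O3 changes partner from C4 to C7, and the double bond changes sides at N2. The reacting atoms O3, C4, N2 and C7 form a ring of four atoms at the saddle point.

What would one expect for the height? The forecaster reasoned that C7 should accept O3 readily, and that C4 would be repaid for its lost oxygen by the new double bond to nitrogen. The forecaster judged the small peroxide ring of the product to be costly, so it expected a product above the reactant and a high barrier. It reasoned that an oxygen held over a bridge of three atoms would have two long partial bonds, which should be expensive.

For the climb I find that the calculation gives a barrier of 70.5 kcal/mol in electronic energy at B3LYP-D3/TZVP in the gas phase (above the reactant as the data set optimised it on its own). On the barrier: the blind forecast of 40.0 kcal/mol for the barrier in electronic energy at B3LYP-D3/TZVP in the gas phase (above the reactant as the data set optimised it on its own) came out 30.5 kcal/mol too low. Between the two sides the calculation gives a reaction energy of 23.6 kcal/mol in electronic energy at B3LYP-D3/TZVP in the gas phase (between the molecules of the two sides, each as the data set optimised it on its own). For the way back it gives a reverse barrier in electronic energy at B3LYP-D3/TZVP in the gas phase (above the product as the data set optimised it on its own) that comes to 46.9 kcal/mol.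

Now the geometry at the saddle point. The forecaster expected the breaking bond to be stretched beyond a normal single bond. It thought the forming bond would be the longer of the two, because the oxygen should have to reach over the bridge to the more distant carbon.

On the forming bond: the blind forecast of 2.05 Å for C7-O3 at the transition state came out 0.11 Å too long, which counts as a hit. On the breaking bond: the forecast of 2.00 Å for C4-O3 came out 0.30 Å too short. Side by side, C4-O3 at the transition state, 2.30 Å, is longer than C7-O3, 1.94 Å. The forecaster's guess that the forming bond would be the longer of the two did not hold.

How far has each bond changed? I need a definition here: bond orders are Wiberg bond orders in the IAO basis and charges are IAO charges, at B3LYP-D3(BJ)/def2-SVP on the data set's geometries. The calculation gives a bond order of 0.33 for C7-O3 at the transition state and a bond order of 0.35 for C4-O3. In shares of the whole change, C7-O3 has made 34% of its change in bond order, and C4-O3 has made 65% of its change in bond order. C4-O3 is further along than C7-O3 at the transition state.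

What of the two bonds to nitrogen? The calculation gives a bond order of 1.44 for C7-N2 at the transition state and a bond order of 1.51 for C4-N2.

Last question: where does the saddle point stand? On the average, the two forming and breaking bonds have made 49% of their change in bond order on average. I commit: this is a central transition state.

Answer: a barrier of 70.5 kcal/mol in electronic energy at B3LYP-D3/TZVP in the gas phase (above the reactant as the data set optimised it on its own); a central transition state.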